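Start with what is drawn: `C[NH:3][CH2:6]C.CC(C)(O)[CH:4]=[O:2]>>CC(C)(O)[CH:4]([O:2][CH2:6]C)[NH:3]C`. Look at what sits on the reacting atoms. Nitrogen N3 carries a methyl group and a hydrogen besides C6, and C6 is the methylene carbon of an ethyl group. C4 is an aldehyde carbon: it bears a hydrogen and a neighbouring carbon that carries two methyl groups and a hydroxyl group. O2 is the doubly bonded oxygen on C4 and has no other neighbour. What changes in this step is this: a carbon-nitrogen bond forms, a carbon-oxygen bond forms, a carbon-nitrogen bond breaks and a carbon-oxygen double bond becomes a single bond; the class of this step holds steps that start from two molecules, taken from a public data set and computed anew, that share one pattern of such changes with it. The class takes in which changing bonds share an atom and leaves out all else in a structure; in size the members go up to 10 non-hydrogen atoms.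

What are the two molecules, then? The one on the left is a secondary amine, ethylmethylamine, and the one beside it is an aldehyde with a tertiary alcohol carbon next to its carbonyl group. Now put labels on the changes. C4-N3 forms, a new bond from the amine nitrogen to the aldehyde carbon. C6-N3 breaks: this is the bond that holds the ethyl group on nitrogen in the amine. O2-C6 forms, a new bond from the carbonyl oxygen to that same methylene carbon. C4-O2 drops to a single bond. Which atoms make up the reacting core? N3, C4, O2 and C6, and at the saddle point they form a ring of four atoms. And what is new in the product, `C[CH2:6][O:2][CH:4]([NH:3]C)C(C)(C)O`? C4 now bears both a nitrogen and an oxygen: N3 with its methyl group and hydrogen, O2 with the ethyl group.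

Measured from the separated molecules, the two barriers share one level, B3LYP-D3(BJ)/def2-SVP, which also gave geometries and harmonic frequencies; each gas counts as ideal, 1 atm, 298.15 K; in this class two molecules meet at the saddle point. To reach a free energy of activation the electronic barrier is corrected for zero-point energy, for thermal enthalpy and, through minus the temperature times its change, for entropy. A correction of +14.7 kcal/mol leads from this step's barrier of 52.7 kcal/mol in electronic energy to 67.4 kcal/mol in free energy. +14.1 kcal/mol is the entropy term by itself: where two molecules moved and turned freely, one unit does so at the saddle point, and the rest has become vibration. Over 120 counted steps of the class: a median correction of +14.0 kcal/mol, +11.8 kcal/mol to +15.4 kcal/mol for four in five; this step's correction lies inside that range. With 14.0 kcal/mol added, the electronic barrier met the barrier in free energy within 2.2 kcal/mol in at least four of five counted steps; the same serves for a further step of the class. On this step the rule predicts 66.7 kcal/mol, the calculation finds 67.4 kcal/mol, 0.7 kcal/mol away, inside the margin.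

How often such an estimate holds was counted on some computed cases of the class; for further cases it may hold less often.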